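`C1C[N+:6]([O-:9])=[CH:1]C1.c1coc([C:5]#[CH:4])n1`

The bonds to be made are C1-C4 and O9-C5, in this reaction: `C1C[N+:6]([O-:9])=[CH:1]C1.c1coc([C:5]#[CH:4])n1>>c1coc([C:5]2=[CH:4][C@H:1]3CCC[N:6]3[O:9]2)n1`. As drawn, from left to right, this step is a 1,3-dipolar cycloaddition of a nitrone to an alkyne.

On the left stand two molecules. The nitrone is a five-membered ring built from N6, C1 and three methylene groups. C1 carries one hydrogen and a double bond to N6, and N6 bears a formal plus charge and an exocyclic oxygen, O9, with a formal minus charge. The alkyne has a triple bond between C4 and C5. C4 is its terminal carbon and carries one hydrogen, while C5 is attached to an oxazole ring, at the ring carbon that lies between the ring oxygen and the ring nitrogen. On the right stands one molecule, with two five-membered rings that share the C1-N6 edge. The new ring runs through C1, C4, C5, O9 and N6. Nothing drawn breaks outright: C1-N6 drops to a single bond, and C4-C5 drops from a triple to a double bond. The formal charges on N6 and O9 are gone on this side. C1 now has four different neighbours and is drawn as a stereocentre.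

Each reaction energy is taken between the separate, relaxed molecules of the two sides; all energies are electronic energies in the gas phase; both levels are run on one set of geometries, from B3LYP-D3(BJ)/def2-SVP. At M06-2X/def2-TZVP this step's reaction energy is -49.8 kcal/mol; at ωB97M-V/def2-TZVP it is -52.4 kcal/mol; the shift is -2.6 kcal/mol. Among the 416 steps counted for this class, the median shift is -2.8 kcal/mol and eight of ten fall between -3.7 kcal/mol and -1.9 kcal/mol; among those counted, this step lies inside that span. As to a further step of the class, the reaction energy at ωB97M-V/def2-TZVP is estimated as the one at M06-2X/def2-TZVP less 2.8 kcal/mol, give or take 0.9 kcal/mol, that span's farthest reach from its median; what the margin covers is the shift's spread among the counted steps, not the error of either level. For this step the rule yields -49.8 kcal/mol less 2.8 kcal/mol, that is -52.6 kcal/mol; the calculation at ωB97M-V/def2-TZVP has -52.4 kcal/mol, a gap of 0.2 kcal/mol, inside the margin.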